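In `COC(=O)C[C@@:6]1([N+:8](C)(C)[O-:3])CC[CH2:1]1>>COC(=O)C[C:6]1=[CH:1]CC1.C[N:8](C)[OH:3]`, what happens at H1-O3, H1-C1 and C6-N8?

The step drawn here, read from left to right, is a Cope elimination.

H1-O3 forms: the oxygen O3 takes up H1, a hydrogen that is bonded to the ring carbon C1 on the reactant side. H1-C1 breaks, which leaves C1 with one hydrogen where it had two. C6-N8 breaks as well, and this severs the nitrogen from the ring. C1-C6 rises to a double bond.

The reactant, `COC(=O)C[C:6]1([N+:8](C)(C)[O-:3])CC[CH2:1]1`, is an amine oxide built on a four-membered carbon ring. Its nitrogen, N8, carries a formal positive charge and its oxygen, O3, a formal negative charge. C6 is a quaternary ring carbon: besides N8 it bears a methylene group that leads to a methyl ester. C1 is a ring methylene directly bonded to C6.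

The product side has two neutral molecules. One is `COC(=O)C[C:6]1=[CH:1]CC1`, a cyclobutene with the methyl ester side chain on one of its alkene carbons. The other is `C[N:8](C)[OH:3]`, a hydroxylamine that holds N8, O3 and H1.

Throughout this class one molecule becomes two; the geometries, the harmonic frequencies and the energies all come from one level, B3LYP-D3(BJ)/def2-SVP in the gas phase; for both reaction energies the reactant side's energy is taken off the product side's: a difference between the separate, relaxed molecules of the two sides. The electronic reaction energy of this step, 12.2 kcal/mol, becomes 7.8 kcal/mol with zero-point energy: the correction amounts to -4.4 kcal/mol. Every vibration keeps some energy even at absolute zero, its zero-point energy; two molecules made from one have fewer vibrations together than the one had. Over 8,144 computed steps of every class in which one molecule becomes two (up to 24 non-hydrogen atoms), the corrections have their median at -3.8 kcal/mol; -5.0 kcal/mol to -2.4 kcal/mol holds four in five; a step of an unknown class can go by this: take 3.8 kcal/mol off its electronic reaction energy, give or take 1.4 kcal/mol. Among 66 counted steps of this class the median correction is -4.0 kcal/mol; -4.3 kcal/mol to -3.6 kcal/mol holds four in five; this step lies under that range. To estimate the reaction energy with zero-point energy of a further step of this class, take 4.0 kcal/mol off its electronic reaction energy and allow 0.4 kcal/mol, as far as that range reaches from the median; what the margin covers is the correction's spread, not the error of a reaction energy. Here the rule by the count of molecules yields 8.4 kcal/mol and the calculation 7.8 kcal/mol: a gap of 0.6 kcal/mol, inside that rule's margin of 1.4 kcal/mol. The class's rule, worked likewise: 12.2 kcal/mol less 4.0 kcal/mol gives 8.2 kcal/mol, 0.4 kcal/mol from the computed 7.8 kcal/mol, inside the class's margin of 0.4 kcal/mol; here the class's rule comes nearer; a step beyond the end of the class's range that lies nearer the median can still lie inside the class's margin, which is that range's longer side.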